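Look at `C/[N:3]=[CH:1]/[CH-:2][N+:4]#[C:9]C1CCC1>>C[n:3]1[cH:1][cH:2][n:4][c:9]1C1CCC1`: how much of its new bond is in place when you reach the transition state? As drawn, from left to right, this step is a ring closure of a C-imidoyl nitrile ylide to an imidazole.

Read the left side atom by atom with me. N3 carries a methyl group and has a double bond to C1. C1 is joined to C2, which bears the formal negative charge. C2 is joined to N4, which bears the formal positive charge and has a triple bond to C9. C9 carries the cyclobutyl group. Now the right side. The product is drawn with a five-membered ring. Its members, in order, are N3, C1, C2, N4 and C9.

So what has to change? One bond forms as drawn, C9-N3. Around the ring, you also see C2-C1 gain double-bond character, C1-N3 drop to a single bond and C9-N4 drop from a triple to a double bond.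

How wide is the gap at the saddle point, which has a single imaginary frequency of 138i cm-1? The optimised structure has a C9-N3 distance of 2.57 Å at the transition state, and the product has a C9-N3 distance of 1.38 Å at the product end of the path. Now turn from distance to bonding. By bond order is meant the Wiberg bond order in the IAO basis, by charge the IAO charge, at B3LYP-D3(BJ)/def2-SVP. You find C9-N3 with a bond order of 0.20 at the transition state, and C9-N3 has covered 10% of the way to its product bond order. And the other ring bonds? The same structure carries C9-N4 with a bond order of 2.08, C1-N3 with a bond order of 1.72 and C2-C1 with a bond order of 1.20. This is an early transition state.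

What about the charges at the two ends of the new bond? The starting structure has C9 with a charge of 0.03 e at the reactant end of the path and N3 with a charge of -0.32 e. The saddle point has C9 with a charge of 0.10 e at the transition state and N3 with a charge of -0.33 e.

How high is the climb, then? For the energies, unless something else is named, barriers are counted from the minimum at the reactant end of the path and given in free energy (harmonic, 1 atm), in the gas phase, at ωB97M-V/def2-TZVP//B3LYP-D3(BJ)/def2-SVP. The calculation gives a 1.4 kcal/mol barrier at ωB97M-V/def2-TZVP//B3LYP-D3(BJ)/def2-SVP in the gas phase, in free energy (harmonic, 1 atm), above the minimum at the reactant end of the path. And where does the step end? It closes with a reaction energy of -58.7 kcal/mol at ωB97M-V/def2-TZVP//B3LYP-D3(BJ)/def2-SVP in the gas phase, in free energy (harmonic, 1 atm), between the minima at the two ends of the path.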